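The nitrile oxide `[CH:6]#[N+:8][O-:5]` has one hydrogen on its carbon C6, with N8 next to it carrying the plus charge and O5 on N8 carrying the minus charge. The imine `C[N:1]=[CH2:3]` has a methyl group on N1 and a methylene end at C3. On the product side stands `C[N:1]1[CH:6]=[N:8][O:5][CH2:3]1`. The step drawn here, read from left to right, is a 1,3-dipolar cycloaddition of a nitrile oxide to an imine. The product is a neutral five-membered ring that holds all five reacting atoms. Two bonds are new: C6-N1 forms between the nitrile oxide carbon and the imine nitrogen, and O5-C3 forms between the oxygen and the methylene carbon. N1-C3 drops to a single bond. C6-N8, triple on the left, is drawn double on the right. The plus and minus charges are gone from the drawing. In the ring, the methyl group stands on N1, and C3 is a methylene flanked by nitrogen and oxygen. Only the level of the energy changes: the geometries are those of B3LYP-D3(BJ)/def2-SVP; electronic energies in the gas phase are used throughout; a reaction energy is the difference between the separate, relaxed molecules of the two sides. This step's reaction energy is -40.5 kcal/mol at B3LYP-D3(BJ)/def2-SVP and -45.0 kcal/mol at ωB97M-V/def2-TZVP; that is a shift of -4.5 kcal/mol. Within the class, over 74 counted steps, shifts run from -6.1 kcal/mol to -3.9 kcal/mol in eight cases of ten, with a median of -4.7 kcal/mol; this step is among those counted and lies inside that span. On a further step of the class, take 4.7 kcal/mol off the value at B3LYP-D3(BJ)/def2-SVP, and the result estimates its reaction energy at ωB97M-V/def2-TZVP, usually to within 1.4 kcal/mol, as far as that span reaches from the median; what the margin covers is the shift's spread among the counted steps, not the error of either level. This step by the rule: -40.5 kcal/mol less 4.7 kcal/mol comes to -45.2 kcal/mol; the calculation at ωB97M-V/def2-TZVP has -45.0 kcal/mol, a gap of 0.2 kcal/mol, inside the margin.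

How often such an estimate holds was counted on some computed cases of the class; for further cases it may hold less often.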